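Let us start with what stands on the board before anything changes. Here is the whole step with its labels: `C[C@@H:3]1C[C:1](N)=[C:2](O)[C:5]1=[O:8]>>C[C@@H:3]1C[C@@:1]1(N)[C:2](O)=[C:5]=[O:8]`. On the left we have a five-membered carbon ring. C5 is the ring carbonyl carbon and O8 is its oxygen. Next to C5 sits C2, which carries the hydroxyl group, and C2 is drawn with a double bond to C1, which carries the amino group. An unlabelled methylene links C1 to C3, the stereocentre with the methyl group, and C3 returns to C5.

Now we read across the arrow. C3-C5 breaks, and C3-C1 forms. C3, the methylene and C1 then make a three-membered ring, with the amino group still on C1. C2-C1 drops to a single bond, and C2-C5 rises to a double bond. C5 now has only C2 and O8 as neighbours, with a double bond drawn to each, and this chain hangs on the small ring at C1. In effect C3 walks from C5 over to C1.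

How do these five bonds look along the path?

In the order reactant end of the path, transition state, product end, the bonds that change have these Wiberg orders (IAO basis, at B3LYP-D3(BJ)/def2-SVP): C3-C1 0.00, 0.46, 0.93; C3-C5 0.94, 0.26, 0.00; C2-C5 1.12, 1.53, 1.63; C5-O8 1.70, 1.88, 2.03; C2-C1 1.49, 1.05, 0.97.

The two bonds we care about here both end on C3, the methyl-bearing carbon. One ties it to the carbonyl carbon, the other to the amino-bearing carbon. How far has each of them come at the saddle point? The calculation finds that of the bonds that form or break, C3-C5, which breaks, has come furthest at the transition state, 73% of its change in bond order, and C3-C1, which forms, least, 49%. How evenly do the two share the work? For this pair, the synchronicity at the transition state is 0.80: it is counted only over the bonds that form or break (C3-C1 and C3-C5), not over those that only change their order, and 1 would mean that all of them have gone through the same share of their change in bond order.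

Then the atoms themselves.

The IAO charges on the labelled atoms, at B3LYP-D3(BJ)/def2-SVP, in e, each at the reactant end of the path, at the transition state and at the product end: C3 -0.13, -0.20, -0.13; C5 0.31, 0.32, 0.36; C2 0.07, -0.04, 0.00; C1 0.11, 0.19, 0.11; O8 -0.47, -0.36, -0.28.

Which atom goes furthest to the negative side on the climb? It is the hydroxyl-bearing carbon, standing between C1 and C5: among the labelled atoms C2 has become more negative by 0.11 e on the way to the transition state, more than any other. And in the opposite direction? Here we land on the carbonyl oxygen, the one labelled atom whose only neighbour is C5: among the labelled atoms O8 has become more positive by 0.11 e on the way to the transition state, more than any other.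

What remains is the height of the climb. For this step we get an 83.7 kcal/mol barrier in electronic energy above the minimum at the reactant end of the path at ωB97M-V/def2-TZVP//B3LYP-D3(BJ)/def2-SVP in the gas phase.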